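`C[C:2](C)=[N+:5]=[N-:6].C[C:7]#[C:3]C(F)F`

The bonds that have to be made are C2-C7 and N6-C3, and none has to be broken outright: `C[C:2](C)=[N+:5]=[N-:6].C[C:7]#[C:3]C(F)F>>C[C:2]1(C)[N:5]=[N:6][C:3](C(F)F)=[C:7]1C`. As drawn, from left to right, this step is a 1,3-dipolar cycloaddition of a diazo compound to an alkyne.

In the diazo compound, C2 carries two methyl groups and is joined by a double bond to N5, which is joined by a double bond to the terminal nitrogen N6. As drawn, N5 bears the formal positive charge and N6 the formal negative charge. In the alkyne, the triple bond lies between C7 and C3. C7 bears a methyl group, and C3 bears a difluoromethyl group. The new bonds link the diazo carbon C2 to the methyl-bearing alkyne carbon C7, and the terminal nitrogen N6 to the difluoromethyl-bearing alkyne carbon C3. C2-N5 drops to a single bond, and C7-C3 drops to a double bond. The product has a new five-membered ring of C2, N5, N6, C3 and C7, and it carries no formal charges. C2 now bears its two methyl groups and the new bond to C7, and C3 bears its difluoromethyl group and the new bond to N6.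

On geometries from B3LYP-D3(BJ)/def2-SVP throughout: electronic energies in the gas phase, with barriers from the complex of the two partners. This step's barrier reads 17.6 kcal/mol at M06-2X/def2-TZVP and 16.0 kcal/mol at ωB97M-V/def2-TZVP, a move by -1.6 kcal/mol. In its class the 54 steps computed alike have a median move of -1.5 kcal/mol; eight of ten of those steps lie between -2.1 kcal/mol and -1.1 kcal/mol: this step lies inside that span. The ωB97M-V/def2-TZVP barrier of a next step computed alike is estimated from its M06-2X/def2-TZVP barrier by adding the class's median, and 0.6 kcal/mol is the allowance: eight of ten or more of the steps counted came within the allowance. With no median added, this step's two barriers, 17.6 kcal/mol and 16.0 kcal/mol, are 1.6 kcal/mol apart; the median puts the sum at 16.1 kcal/mol, a distance of 0.1 kcal/mol: within the allowance. This step is not among the 54 steps counted.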